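Which bonds have to be made and broken in `C=C/[CH:5]=[N+:4](/C)[O-:8].C[CH:2]=[S:1]>>C=C[C@H:5]1[N:4](C)[O:8][C@H:2](C)[S:1]1`?

The step drawn here, read from left to right, is a 1,3-dipolar cycloaddition of a nitrone to a thiocarbonyl group.

C5-S1 forms and O8-C2 forms. C5-N4 drops to a single bond, and S1-C2 drops to a single bond. No bond is gone altogether on the product side.

What are the two molecules on the left? In the nitrone, N4 carries the positive charge and a methyl group, and O8 carries the negative charge. C5 is double-bonded to N4 and bears one hydrogen and a vinyl group. In the partner, C2 is double-bonded to S1 and bears a methyl group and one hydrogen.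

What stands on the right? One neutral molecule with a five-membered ring, running C5, N4, O8, C2, S1 and back to C5. C5 now links nitrogen and sulfur, and C2 links oxygen and sulfur. Both are stereocentres, drawn as one stereoisomer.

Each reaction energy is taken between the separate, relaxed molecules of the two sides; electronic energies in the gas phase are used throughout; both levels are run on one set of geometries, from B3LYP-D3(BJ)/def2-SVP.

At B3LYP-D3(BJ)/def2-SVP this step's reaction energy is -21.7 kcal/mol; at B3LYP-D3(BJ)/def2-TZVP it is -16.6 kcal/mol, a shift of +5.1 kcal/mol.

Within the class, over 40 counted steps, the median shift is +5.3 kcal/mol and eight of ten fall between +4.3 kcal/mol and +7.0 kcal/mol; this step, one of those counted, lies inside that span.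

As to a further step of the class, its reaction energy at B3LYP-D3(BJ)/def2-SVP plus 5.3 kcal/mol stands for the one at B3LYP-D3(BJ)/def2-TZVP, with a margin of 1.7 kcal/mol, that span's farthest reach from its median; such a margin covers the move from one level to the other and says nothing of the error left at the second.

Applied to this step, the rule turns -21.7 kcal/mol into -16.4 kcal/mol (plus 5.3 kcal/mol), against -16.6 kcal/mol at B3LYP-D3(BJ)/def2-TZVP, 0.2 kcal/mol away, inside the margin. For steps of this kind the more reliable ωB97M-V/def2-TZVP puts the reaction energy about 10 kcal/mol lower than B3LYP-D3(BJ)/def2-TZVP does, which would make it about -27 kcal/mol for this step.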